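Start with the groups you can read off around the reacting atoms in this reaction: `C[C:8]1=[CH:2][CH:6]=[C:10](c2ccc(Cl)cc2)[CH2:5][S:4](=O)(=O)[CH2:7]1>>C[C:8](/[CH:2]=[CH:6]\[C:10](c1ccc(Cl)cc1)=[CH2:5])=[CH2:7].O=[S:4]=O`. As drawn, from left to right, this step is a cheletropic loss of sulfur dioxide from a 2,7-dihydrothiepine 1,1-dioxide to a hexa-1,3,5-triene whose middle double bond is cis along the chain. What sits on sulfur? S4 carries two doubly bonded oxygens, and its two further bonds go to the methylene carbons C5 and C7. And next to those methylenes? C5 is joined to C10, which bears a para-chlorophenyl group, and C7 is joined to C8, which bears a methyl group. Between C8 and C10 you find C2 and C6, each with one hydrogen, and the double bonds are drawn at C8-C2 and C6-C10. Count the ring and you get seven members, sulfur among them. Which bonds must change? C5-S4 breaks and C7-S4 breaks, and S4 leaves with its two oxygens as sulfur dioxide, `O=S=O`. What is left of the ring? An open chain of six carbons from C5 to C7, `[CH2:7]=[C:8](C)/[CH:2]=[CH:6]\[C:10](=[CH2:5])c1ccc(Cl)cc1`. Along that chain, C5-C10 rises to a double bond, C10-C6 drops to a single bond, C6-C2 rises to a double bond, C2-C8 drops to a single bond, and C8-C7 rises to a double bond. You now have a chain that ends in methylene groups at C5 and C7. The barriers told here are electronic energies, all at B3LYP-D3(BJ)/def2-SVP; the geometries are those optimised in the gas phase, and a solvent model enters by single-point energies on them; every barrier is taken from the reactant at its lowest located minimum. For this step a barrier of 23.2 kcal/mol in the gas phase stands beside one of 23.3 kcal/mol in a conductor-like polarizable continuum model of toluene; that makes a shift of +0.1 kcal/mol. With 137 steps of this class counted, the median shift of the barrier is +0.6 kcal/mol; eight of ten lie between +0.1 kcal/mol and +0.8 kcal/mol; this step belongs to those counted and lies at the lower edge of that span. Should a further step of the class come up, the barrier in the gas phase plus 0.6 kcal/mol serves as the estimate of the one in the conductor-like model of toluene, the margin being 0.5 kcal/mol (so far does the span reach from its median); what the margin covers is the shift's spread among the counted steps, not a model's error; at 0.5 kcal/mol the margin is over half of the median's 0.6 kcal/mol: the rule says which way the barrier shifts rather than how far. This step's barrier by the rule is 23.2 kcal/mol plus 0.6 kcal/mol, which is 23.8 kcal/mol; the barrier computed in the conductor-like model of toluene is 23.3 kcal/mol; the gap, 0.5 kcal/mol, lies inside the margin; without the 0.6 kcal/mol of the rule the gap is 0.1 kcal/mol, the smaller of the two: here the 0.6 kcal/mol takes the estimate further off. This step's gas-phase barrier is better taken from ωB97M-V/def2-TZVP, which on the same geometries gives 39.7 kcal/mol.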